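`N#CC/[CH:3]=[CH:6]/[CH2:5][B:2](Cl)Cl>>N#CC[C@H:3]([CH:6]=[CH2:5])[B:2](Cl)Cl`

`Fc1cccc(/[CH:3]=[CH:6]/[CH2:5][B:2](Cl)Cl)c1>>Fc1cccc([C@H:3]([CH:6]=[CH2:5])[B:2](Cl)Cl)c1`

Each of the two reactions drawn here, read from left to right, is a 1,3-borotropic shift of an allylboron compound.

The cyanomethyl member and the 3-fluorophenyl member share one reacting unit: boron atom B2, which carries two chlorine atoms, is attached to the methylene carbon C5, C5 is joined to the alkene carbon C6, and C6 is double-bonded to C3. Each reactant is an allyl dichloroborane with a trans double bond as drawn. In both reactions the B2-C3 bond forms and the B2-C5 bond breaks. The C6-C3 double bond drops to a single bond, and C5-C6 rises to a double bond. The one group that is changed sits on C3. In the cyanomethyl member it is a methylene carbon bearing a cyano group; in the 3-fluorophenyl member it is a benzene ring with a fluorine atom meta to the ring carbon bound to C3. C3 is the atom that gains the new bond to boron, and the varied group stands directly on this reacting atom. Each product is a dichloroborane in which C3 carries B2, one hydrogen atom, the varied group and a vinyl group built from C6 and C5. C3 is a stereocentre in each product, drawn as a single configuration.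

Which barrier is the lower is said only for gaps over 1.0 kcal/mol; the zero of both barriers is the reactant at its lowest located minimum; all barriers here are electronic energies from one level, B3LYP-D3(BJ)/def2-SVP; the geometries come from the gas phase for both media. The cyanomethyl member comes to a barrier of 24.7 kcal/mol in the gas phase, the 3-fluorophenyl member to one of 26.1 kcal/mol; the cyanomethyl member's is the lower by 1.4 kcal/mol. In a conductor-like polarizable continuum model of acetonitrile the barrier is 22.1 kcal/mol for the cyanomethyl member and 23.2 kcal/mol for the 3-fluorophenyl member; between the two lies a gap of 1.1 kcal/mol, the cyanomethyl member being the lower. Between the gas phase and the conductor-like model of acetonitrile the two barriers move by -2.6 kcal/mol (the cyanomethyl member) and -2.9 kcal/mol (the 3-fluorophenyl member); the 3-fluorophenyl member's barrier less the cyanomethyl member's makes a gap of +1.4 kcal/mol before the change and of +1.1 kcal/mol after, a move of 0.3 kcal/mol. Taking the counted pairs of the class together, 130 pairs of 95 reactions, the sizes of the moves have these medians: 2.6 kcal/mol for a barrier, 0.3 kcal/mol for a gap; for eight of ten gaps the move is 0.5 kcal/mol or less; the order that is called in the gas phase, in 88 pairs, stands in the conductor-like model of acetonitrile in 82, is turned round in none and is too close to call in 6; the count takes in this pair too. If a further pair of this class is in question, the gap in the conductor-like model of acetonitrile is usually found within 0.5 kcal/mol of the gap in the gas phase; against a gap's 0.3 kcal/mol, a barrier's own median move is 2.6 kcal/mol: twice as much or more; how true the continuum model is lies outside these numbers. This pair's own move of the gap, 0.3 kcal/mol, lies within the 0.5 kcal/mol that covers eight cases of ten; and the order stands: the lower barrier is the cyanomethyl member's in the gas phase and in the conductor-like model of acetonitrile.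

How often such an estimate holds was counted on some computed cases of the class; for further cases it may hold less often.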